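Let us begin with what the forecaster could see: two structures, the bonds that change, the level and the medium. It could see no number from the calculation. We put the same drawing on the board: `C[SiH:9](C)[C@H:4]1[CH:6]=[CH:3][CH:2]=[C:7]1c1ccco1>>C[SiH:9](C)[C@@H:6]1[CH:4]=[C:7](c2ccco2)[CH:2]=[CH:3]1`.

Take the left side slowly. The ring has five carbons and carries two substituents. Walking around it we meet C4, C6, C3, C2 and C7, and then we are back at C4. C4 carries the silicon, which bears two methyl groups and one hydrogen. C7 carries the furyl group. C6-C3 and C2-C7 are drawn as double bonds, while C4-C7 and C3-C2 are drawn as single bonds.

Now the right side. The silicon stands on C6, and the furyl group stays on C7. Si9-C4 breaks and Si9-C6 forms. C4-C7 and C3-C2 rise to double bonds, and C6-C3 and C2-C7 drop to single bonds.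

As drawn, from left to right, this step is a [1,5]-sigmatropic shift of a silyl group around a cyclopentadiene ring.

What would somebody reason from this drawing alone? The forecaster reasoned that the long and polarisable bonds of silicon would let it bridge two ring carbons at once. The silicon should then be shared between C4 and C6 at the transition state. The forecaster thought that the furyl group would stay conjugated with the ring at both ends of the path. Reactant and product should therefore lie close in energy. That should place the transition state midway and make it central. Both silicon-carbon distances were expected to be nearly equal and stretched from a normal single bond. The forecaster reasoned that a weak silicon-carbon bond and an inexpensive bridge should keep the barrier down.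

Now we turn to the calculation, and we take the geometry before anything else. We start with the silicon on C4, where the path opens with an Si9-C4 distance of 1.94 Å at the reactant end of the path. The saddle point has an Si9-C4 distance of 2.19 Å at the transition state. The forecast of 2.22 Å for Si9-C4 came out 0.03 Å too long, which counts as a hit.

Next comes the bond that the silicon is making to the neighbouring carbon, and the saddle point has an Si9-C6 distance of 2.17 Å. The forecast of 2.22 Å for Si9-C6 came out 0.05 Å too long, which counts as a hit. Let us write the two side by side on the board. Si9-C6 at the transition state, 2.17 Å, and Si9-C4, 2.19 Å, are about the same. The path closes on an Si9-C6 distance of 1.93 Å at the product end of the path.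

Distances alone leave us wanting a measure of the bonding at the saddle point. Bond orders are Wiberg bond orders in the IAO basis and charges are IAO charges, at B3LYP-D3(BJ)/def2-SVP. For the two bonds to silicon the calculation has an Si9-C4 bond order of 0.38 at the transition state and an Si9-C6 bond order of 0.41. The two ring bonds bound for double bonds show a C4-C7 bond order of 1.30 and a C3-C2 bond order of 1.49. The two ring bonds bound for single bonds show a C6-C3 bond order of 1.31 and a C2-C7 bond order of 1.35.

How far has each bond to silicon come by this point? Si9-C4 has made 53% of its change in bond order, and Si9-C6 has made 51% of its change in bond order. The two forming and breaking bonds have made 52% of their change in bond order on average. At the transition state, Si9-C4 and Si9-C6 are about equally far along. The blind forecast that the transition state would be central holds: the transition state is central.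

Let us note the charges too, taking each atom at both points. The path opens on Si9 with a charge of 0.98 e at the reactant end of the path, and the saddle point has Si9 with a charge of 1.00 e at the transition state. The carbon that starts with the silicon pairs C4 with a charge of -0.36 e at the reactant end of the path with C4 with a charge of -0.24 e at the transition state. The carbon that receives it pairs C6 with a charge of -0.16 e at the reactant end of the path with C6 with a charge of -0.25 e at the transition state.

That leaves the energies, and we need to fix our terms before we write any on the board. Energies are given in electronic energy at ωB97M-V/def2-TZVP//B3LYP-D3(BJ)/def2-SVP in the gas phase, unless something else is named, and a barrier is counted from the minimum at the reactant end of the path. For the step as drawn, the calculation has a reaction energy in electronic energy between the minima at the two ends of the path at ωB97M-V/def2-TZVP//B3LYP-D3(BJ)/def2-SVP in the gas phase that comes to 1.1 kcal/mol.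

What do continuum surroundings do to the climb? Going from the gas phase to a conductor-like polarizable continuum model of toluene at B3LYP-D3(BJ)/def2-SVP, in electronic energy, moves the barrier, counted from the reactant at its lowest located minimum, by 0.5 kcal/mol, which counts as about the same. Going from the gas phase to the SMD (solvation model based on density) continuum model of toluene at B3LYP-D3(BJ)/def2-SVP, in electronic energy, moves the barrier, counted from the reactant at its lowest located minimum, by 0.4 kcal/mol, which counts as about the same. Going from the gas phase to the SMD (solvation model based on density) continuum model of acetonitrile at B3LYP-D3(BJ)/def2-SVP, in electronic energy, lowers the barrier, counted from the reactant at its lowest located minimum, by 1.1 kcal/mol.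

Our final question is how high the barrier stands across the methods. With the saddle point and the minima on both sides kept as optimised at B3LYP-D3(BJ)/def2-SVP, the barrier in electronic energy above the minimum at the reactant end of the path in the gas phase comes to 15.1 kcal/mol at B3LYP-D3(BJ)/def2-SVP, 15.1 kcal/mol at B3LYP-D3(BJ)/def2-TZVP, 12.6 kcal/mol at M06-2X/def2-TZVP, 12.2 kcal/mol at PBE0-D3(BJ)/def2-TZVP and 13.3 kcal/mol at ωB97M-V/def2-TZVP. The blind forecast of 14.0 kcal/mol for the barrier in electronic energy above the minimum at the reactant end of the path at ωB97M-V/def2-TZVP//B3LYP-D3(BJ)/def2-SVP in the gas phase came out 0.7 kcal/mol too high, which counts as a hit.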